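Which bonds must you make, and which must you break? Start from the drawing: `[CH:2]#[N+:4][CH2-:6].CC/[CH:3]=[CH:8]/C=O>>CC[C@@H:3]1[CH2:6][N:4]=[CH:2][C@H:8]1C=O`. As drawn, from left to right, this step is a 1,3-dipolar cycloaddition of a nitrile ylide to an alkene. You make two bonds: C2-C8 and C6-C3. You break none outright, though C8-C3 drops to a single bond. What are the molecules? On the left you have the nitrile ylide, a chain of three atoms: C2 carries one hydrogen and a triple bond to N4, N4 carries the formal positive charge, and C6 is a methylene end with the formal negative charge. Its partner is an open-chain unsaturated aldehyde, drawn trans about C8-C3, with an ethyl group on C3 and an aldehyde group on C8. And the right side? The product is a five-membered ring of four carbons and one nitrogen, with a carbon-nitrogen double bond and no formal charges. C3 and C8 are drawn as stereocentres. A reaction energy is the difference between the separate, relaxed molecules of the two sides; both levels are run on one set of geometries, from B3LYP-D3(BJ)/def2-SVP; all energies are electronic energies in the gas phase. The reaction energy of this step is -67.4 kcal/mol at M06-2X/def2-TZVP, -71.1 kcal/mol at ωB97M-V/def2-TZVP: the reaction energy shifts by -3.7 kcal/mol. Over 262 counted steps of this class, the median shift is -3.8 kcal/mol, with eight of ten between -4.3 kcal/mol and -3.4 kcal/mol; this step is among those counted and lies inside that span. As to a further step of the class, the reaction energy at ωB97M-V/def2-TZVP is estimated as the one at M06-2X/def2-TZVP less 3.8 kcal/mol; 0.5 kcal/mol is the margin, that span's farthest reach from its median; such a margin covers the move from one level to the other and says nothing of the error left at the second. On this step: -67.4 kcal/mol less 3.8 kcal/mol gives -71.2 kcal/mol; the calculation at ωB97M-V/def2-TZVP has -71.1 kcal/mol, a gap of 0.1 kcal/mol, inside the margin.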